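`CC(C)C/[CH:8]=[CH:2]/[CH2:3][SiH3:4]`

Two bonds are at stake here: Si4-C8 has to be made and Si4-C3 has to be broken, as you see in `CC(C)C/[CH:8]=[CH:2]/[CH2:3][SiH3:4]>>CC(C)C[C@@H:8]([CH:2]=[CH2:3])[SiH3:4]`. The step drawn here, read from left to right, is a 1,3-silyl shift of an allylsilane. What are you looking at on the left? An open chain with no ring anywhere and no formal charge. Its double bond joins C8 and C2 and is drawn trans. C8 bears one hydrogen and an isobutyl group, attached through that group's methylene carbon. C2 bears one hydrogen and is bonded on its other side to C3. C3 is a methylene carbon, and it carries the silyl group: Si4 with three hydrogens on it. Where is the silicon bonded on this side of the arrow? At C3, one atom away from the double bond, and nowhere else on the chain. Which atoms take part in the changes? Three carbons and one silicon: C3, C2, C8 and Si4. The isobutyl group has no bond among the changes, and neither do the three hydrogens on Si4. Does the carbon frame change as well? Yes: C3-C2 rises to a double bond and C2-C8 drops to a single bond. What is new on the right? C8 now bears the silyl group, one hydrogen, the isobutyl group and a vinyl group made of C2 and C3, and it is drawn as a stereocentre with one definite configuration. C3 is now a terminal methylene end, with two hydrogens and no silicon. Electronic energies in the gas phase, barriers from the reactant at its lowest located minimum; both levels on geometries from B3LYP-D3(BJ)/def2-SVP. At M06-2X/def2-TZVP this step's barrier is 47.3 kcal/mol, at ωB97M-V/def2-TZVP 48.6 kcal/mol: a move by +1.3 kcal/mol. Among the 135 steps of its class computed alike the median move is +1.6 kcal/mol; between +1.1 kcal/mol and +2.0 kcal/mol lie eight of ten: this step lies inside that span. The barrier at M06-2X/def2-TZVP with the class's median added came within 0.5 kcal/mol of the barrier at ωB97M-V/def2-TZVP in eight of ten or more of these steps: allow for as much on a next step of the class. This step's own sum, 48.9 kcal/mol, misses its barrier at ωB97M-V/def2-TZVP by 0.3 kcal/mol: within the allowance; with nothing added the two barriers lie 1.3 kcal/mol apart; this step is itself among the 135 steps counted.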